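`FC(F)(F)c1cccc(/[C:5]([CH3:9])=[CH:2]/[CH:3]=[O:6])c1>>FC(F)(F)c1cccc([C:5](=[CH2:9])/[CH:2]=[CH:3]\[OH:6])c1`

`CC/[C:5]([CH3:9])=[CH:2]/[CH:3]=[O:6]>>CC[C:5](=[CH2:9])/[CH:2]=[CH:3]\[OH:6]`

The pair shown is made of two reactions of a single class: each time, from left to right as drawn, a [1,5] sigmatropic shift of hydrogen from a methyl group, cis to the carbonyl group, to the oxygen of an enone or enal, giving a dienol.

The single change between the two structures is the group on C5: a substituted phenyl ring in the 3-(trifluoromethyl)phenyl member, an ethyl chain in the ethyl member. On the left-hand side of each reaction stands an enal, in which the aldehyde carbon C3 is double-bonded to O6 and singly bonded to C2, and C2 is double-bonded to C5. C5 also bears the methyl carbon C9, which holds H9. On the right-hand side stands a dienol: a terminal methylene at C9, joined through C5 and C2 to C3, which bears the hydroxyl oxygen O6. In both members, the right-hand side has the H9-O6 bond, which is absent on the left-hand side, and the H9-C9 bond is lost. C9-C5 rises to a double bond, and C2-C3 rises to a double bond. C5-C2 drops to a single bond, and C3-O6 drops to a single bond. On both sides, the changed group stands directly on C5, an atom whose bonds change. In the ethyl member, C5 carries the methylene carbon of the chain, to which the chain's methyl carbon is attached. In the 3-(trifluoromethyl)phenyl member, C5 carries a ring carbon, and the trifluoromethyl group stands meta to that carbon.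

What is compared throughout is the electronic reaction energy in the gas phase; lower means further towards the negative; at 1.0 kcal/mol or less apart, two reaction energies are too close to call; either member's reaction energy is a difference between the reactant and the product, each at its lowest located minimum: right-hand side less left-hand side; the same structures, those optimised at B3LYP-D3(BJ)/def2-SVP, are used at both levels. At B3LYP/def2-SVP, 10.4 kcal/mol is computed as the reaction energy of the 3-(trifluoromethyl)phenyl member, 11.0 kcal/mol as that of the ethyl member; with a difference of 0.6 kcal/mol no lower member is named. At B3LYP-D3(BJ)/def2-SVP the 3-(trifluoromethyl)phenyl member shows a reaction energy of 9.0 kcal/mol, the ethyl member one of 10.7 kcal/mol; the difference comes to 1.7 kcal/mol, and the lower value belongs to the 3-(trifluoromethyl)phenyl member. Subtracting the 3-(trifluoromethyl)phenyl member's reaction energy from the ethyl member's gives the energy of a formal exchange: the ethyl member's reaction forwards, the 3-(trifluoromethyl)phenyl member's backwards. On going from B3LYP/def2-SVP to B3LYP-D3(BJ)/def2-SVP the reaction energy of the 3-(trifluoromethyl)phenyl member shifts by -1.4 kcal/mol, the one of the ethyl member by -0.3 kcal/mol; the difference was +0.6 kcal/mol and becomes +1.7 kcal/mol: a change of 1.1 kcal/mol. For this class the count runs over 75 pairs, which draw on 67 reactions: a reaction energy shifts by 0.4 kcal/mol in the median, a difference by 0.4 kcal/mol (sizes only); eight in ten differences change by 1.0 kcal/mol at most; for the 49 pairs that can be ranked at B3LYP/def2-SVP, the ranking at B3LYP-D3(BJ)/def2-SVP is the same in 34, reversed in none and too close to call in 15; the pairs counted for the class include this pair. If a pair is a new one of this class, no correction is applied: the difference at B3LYP/def2-SVP is taken over at B3LYP-D3(BJ)/def2-SVP, and eight times out of ten that misses by 1.0 kcal/mol or less; the lower member stays the lower in 34 of 49 pairs that can be ranked; for a single reaction energy the median shift, 0.4 kcal/mol, is not above the 0.4 kcal/mol by which a difference changes; the counts compare one setting with the other and give no verdict on either level. This pair: a change of 1.1 kcal/mol in the difference, outside the 1.0 kcal/mol that covers eight pairs in ten; and a ranking is possible at B3LYP-D3(BJ)/def2-SVP (the 3-(trifluoromethyl)phenyl member lower) but not at B3LYP/def2-SVP.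

How often such an estimate holds was counted on some computed cases of the class; for further cases it may hold less often.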